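`C(c1c[cH:10][c:9](-[n:1]2[cH:7]cc3c(cc(C)[n:4][c:8]23)C)[c:3]([Br:6])c1)(C)C`

The groups next to the moving bond are a bromine-bearing benzene ring on the carbon end and a fused bicycle on the nitrogen end, in which the ring nitrogen N4 stands one atom away from N1, as this drawing sets out: `C(c1c[cH:10][c:9](-[n:1]2[cH:7]cc3c(cc(C)[n:4][c:8]23)C)[c:3]([Br:6])c1)(C)C`. N1 lies in a five-membered ring, fused along one edge to a six-membered pyridine ring that contains N4. A pair of methyl groups sits on the pyridine ring, on its side away from N1. C9 belongs to the benzene ring, and an isopropyl group stands directly across that ring from C9, on the line of the N1-C9 bond.

No bond forms or breaks: this is a biaryl-type turn through the plane. An exam answer begins by naming the atoms that frame this bond. Of the four atoms beside the axis, C3 bears a bromine, C10 bears a hydrogen, C8 belongs to a fused ring and C7 bears a hydrogen.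

The origin of both energies and geometries is a neural network potential, OrbMol v2. The drawing leaves several questions open. How far do the ring planes turn, and which atoms meet on each edge? Which contact is tightest on the edge carrying N4, and which on the edge carrying the bromine? Does the N1-C9 bond stretch, and does the angle at C9 open? What does the passage cost, and where does the finish lie?

Taking the shape first, the angle between the two ring planes moves from about 60° through 0° at the top to about 60°. At the top the torsion angle C8-N1-C9-C3 comes to 180°. Going through the plane brings C8 past C10 and C7 past C3. Where C8 passes C10, N4···H10 closes to 2.01 Å at the top. On the edge where C7 faces C3, the closest contact at the top is H7···Br6 at 2.35 Å.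

The potential aims to copy ωB97M-V/def2-TZVPD. Turning to the bond itself, N1-C9 is 1.43 Å at the top, against 1.42 Å at the outset and 1.42 Å at the finish. The angle N1-C9-C10 is 119° at the outset, 118° at the top and 119° at the finish.

Numbers mean gas-phase electronic energy, measured from the first minimum, if nothing else is said. The passage demands a climb of 9.6 kcal/mol in electronic energy to the saddle point, and the same path carries a free energy barrier of 10.8 kcal/mol at 298 K (low modes after Grimme).

The path was followed from one starting conformer. The end lies at 0.0 kcal/mol in electronic energy against the start, which counts as level. The free energy of the step at 298 K comes to 0.2 kcal/mol.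

Only this passage was computed, not the one that brings C8 past C3.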